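Start with the drawing, and trust only that. The reaction as drawn is `[CH:7]#[N+:3][O-:2].C1CC[C:9](=[S:5])CC1>>C1CC[C:9]2(CC1)[O:2][N:3]=[CH:7][S:5]2`. As drawn, from left to right, this step is a 1,3-dipolar cycloaddition of a nitrile oxide to a thiocarbonyl group. On the nitrile oxide, C7 carries a single hydrogen besides its triple bond to N3. N3 holds the formal positive charge, and O2, bonded to N3, holds the formal negative charge. No substituent stands on C7, and none stands on O2. On the other side, S5 is doubly bonded to C9 and has no further neighbour. C9 belongs to a six-membered ring of carbon atoms, and two methylene groups of that ring flank it.

Which bonds must change can be read from the two sides of the arrow. Two bonds form: C7-S5 joins the carbon end of the nitrile oxide to sulfur, and O2-C9 joins its oxygen end to the ring carbon. S5-C9 drops to a single bond, and C7-N3 drops to a double bond. A five-membered ring closes through O2, N3, C7, S5 and C9, and C9 then stands in both rings.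

That much is drawing. Everything beyond it needs the calculation, and its terms deserve stating plainly. What follows is electronic energy at B3LYP-D3(BJ)/def2-SVP in the gas phase wherever nothing else is named, with each barrier counted from the complex of the two partners. By bond order is meant the Wiberg bond order in the IAO basis, by charge the IAO charge.

How far is C7 from S5, and how far is O2 from C9, at the start of the stretch where these bonds change? 3% into the stretch of the path in which the bonds change, the electronic energy at B3LYP-D3(BJ)/def2-SVP in the gas phase stands at 4.8 kcal/mol above the complex of the two partners; C7-S5 is 2.83 Å long (bond order 0.06), O2-C9 is 2.60 Å long (0.06).

Where does the transition state lie on that stretch? The transition state comes at 32% of the stretch of the path in which the bonds change. And how much of the bond change has happened there, taken over the changing bonds? Judged by how far the bond changes have come at the transition state, 23% on average (under 40% early, over 60% late), the transition state is early; the per cent of the stretch says where it lies on the way, which is another measure. The path runs in one stage.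

How high is the saddle point itself? The saddle point carries a barrier in electronic energy above the complex of the two partners at B3LYP-D3(BJ)/def2-SVP in the gas phase that comes to 8.4 kcal/mol. Beside it stands a barrier in electronic energy above the complex of the two partners at ωB97M-V/def2-TZVP//B3LYP-D3(BJ)/def2-SVP in the gas phase that comes to 10.5 kcal/mol.

Back to S5 and O2, the atoms that each take on a new partner. What do the lengths and bond orders of C7-S5 and O2-C9 say once the saddle point lies behind? 48% into the stretch of the path in which the bonds change, the electronic energy at B3LYP-D3(BJ)/def2-SVP in the gas phase stands at 5.2 kcal/mol above the complex of the two partners; C7-S5 is 2.25 Å long (bond order 0.53), O2-C9 is 2.20 Å long (0.36). The point at 48% of that stretch is not the path's end: its energy stands 40.9 kcal/mol above the minimum at the product end of the path. The calculation gives a reaction energy of -35.7 kcal/mol in electronic energy between the minima at the two ends of the path at B3LYP-D3(BJ)/def2-SVP in the gas phase. On the same geometries the more reliable ωB97M-V/def2-TZVP puts this step's reaction energy about 6 kcal/mol lower than B3LYP-D3(BJ)/def2-SVP does, which would make it about -42 kcal/mol.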